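`CO[B:3](OC)[CH2:1][C:8](C(C)(C)C)=[O:5]`

Two methoxy groups sit on the boron atom B3 in the reactant `CO[B:3](OC)[CH2:1][C:8](C(C)(C)C)=[O:5]`, and the remaining substituent on B3 is the methylene carbon C1. C1 bears two hydrogens and links B3 to the carbonyl carbon C8, which carries a tert-butyl group and a double bond to the oxygen O5. The other side of the arrow is `CO[B:3](OC)[O:5][C:8](C(C)(C)C)=[CH2:1]`. As drawn, from left to right, this step is a 1,3-shift of boron from carbon to oxygen in an alpha-boryl ketone.

One molecule stands on each side, the two are isomers, and neither carries a formal charge. The reacting atoms form an open chain as drawn, running B3, C1, C8, O5, with boron at one end and oxygen at the other. Four bonds change. B3-O5 forms, and O5 now links boron to C8. B3-C1 breaks, which leaves B3 with three oxygens and no carbon. C1-C8 rises to a double bond, with C1 as a methylene end. C8-O5 drops to a single bond. Each side has exactly one double bond: between carbon and oxygen in the reactant, between two carbons in the product. Both methoxy groups stay on B3 and the tert-butyl group stays on C8, with their bonds unchanged as drawn. C1 keeps both hydrogens, so no hydrogen changes place in this step. The carbon skeleton stays whole, and what changes on it is the point of attachment of the boron unit, from C1 to O5.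

Electronic energies in the gas phase, barriers from the reactant at its lowest located minimum; both levels on geometries from B3LYP-D3(BJ)/def2-SVP. 28.3 kcal/mol at B3LYP-D3(BJ)/def2-SVP, 25.6 kcal/mol at ωB97M-V/def2-TZVP: this step's barrier moves by -2.7 kcal/mol between the two. Its class, 50 steps computed alike, has a median of -1.9 kcal/mol for that change, with eight of ten from -2.9 kcal/mol to -0.8 kcal/mol: this step lies inside that span. In eight of ten or more of these steps the class's median, added to the barrier at B3LYP-D3(BJ)/def2-SVP, gave the barrier at ωB97M-V/def2-TZVP to within 1.1 kcal/mol: on a next step of the class computed alike allow for that much. For this step the sum is 26.4 kcal/mol and the barrier at ωB97M-V/def2-TZVP 25.6 kcal/mol: 0.8 kcal/mol apart, within the allowance; without the median added the miss is 2.7 kcal/mol; this step is itself among the 50 steps counted.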